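`C=C/[CH:9]=[CH:3]\[CH:2]=[CH:5]/[CH2:8]c1ccc(C)cc1`

On the board we have two bonds to deal with, H8-C8 to break and H8-C9 to make, in `C=C/[CH:9]=[CH:3]\[CH:2]=[CH:5]/[CH2:8]c1ccc(C)cc1>>C=C[CH2:9]/[CH:3]=[CH:2]\[CH:5]=[CH:8]\c1ccc(C)cc1`. The step drawn here, read from left to right, is a [1,5]-sigmatropic hydrogen shift. Reading along the chain, we see the hydrogen H8 leave C8, the carbon that carries the para-methylphenyl ring, and arrive at C9, the carbon that carries the vinyl group. Between those two carbons the drawing moves its double bonds: C8-C5 gains double-bond character, C5-C2 drops to a single bond, C2-C3 rises to a double bond, and C3-C9 drops to a single bond.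

So how high is the saddle point between these two ends, and what exactly do we mean when we quote one number for it? How far does that number move as we change the kind of energy we count? And where does the step land?

Let us fix our terms: barriers are counted from the reactant at its lowest located minimum; unless something else is named they are given in electronic energy, in the gas phase, at ωB97M-V/def2-TZVP//B3LYP-D3(BJ)/def2-SVP. Starting from the bare electronic energy, we write a 39.0 kcal/mol barrier in electronic energy above the reactant at its lowest located minimum at ωB97M-V/def2-TZVP//B3LYP-D3(BJ)/def2-SVP in the gas phase on the board. Now we take the kinds of energy one at a time, keeping the same saddle point and the same reactant. Zero-point energy comes in with a 35.5 kcal/mol barrier in electronic energy with zero-point energy above the reactant at its lowest located minimum at ωB97M-V/def2-TZVP//B3LYP-D3(BJ)/def2-SVP in the gas phase. Next on the board is enthalpy, with a 34.9 kcal/mol barrier in enthalpy above the reactant at its lowest located minimum at ωB97M-V/def2-TZVP//B3LYP-D3(BJ)/def2-SVP in the gas phase. Then comes free energy, where the calculation shows a 36.1 kcal/mol barrier in free energy (harmonic, 1 atm) above the reactant at its lowest located minimum at ωB97M-V/def2-TZVP//B3LYP-D3(BJ)/def2-SVP in the gas phase. The low modes get their own treatment on the line below, which carries a 36.0 kcal/mol barrier in free energy (low modes after Grimme, 1 atm) above the reactant at its lowest located minimum at ωB97M-V/def2-TZVP//B3LYP-D3(BJ)/def2-SVP in the gas phase.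

The standard state remains. For dissolved species, the standard state of a free energy is the fixed concentration at which each species is taken to be present. With harmonic modes on that footing we have a 36.1 kcal/mol barrier in free energy (harmonic, 1 M) above the reactant at its lowest located minimum at ωB97M-V/def2-TZVP//B3LYP-D3(BJ)/def2-SVP in the gas phase. With the Grimme treatment on that footing we write a 36.0 kcal/mol barrier in free energy (low modes after Grimme, 1 M) above the reactant at its lowest located minimum at ωB97M-V/def2-TZVP//B3LYP-D3(BJ)/def2-SVP in the gas phase.

That leaves the far end of the path. The step has a -3.4 kcal/mol reaction energy in electronic energy between the minima at the two ends of the path at ωB97M-V/def2-TZVP//B3LYP-D3(BJ)/def2-SVP in the gas phase. The calculation gives a -3.9 kcal/mol reaction energy in electronic energy between the minima at the two ends of the path at B3LYP-D3(BJ)/def2-SVP in the gas phase.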